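All that lay before the forecaster were the structures and the bonds that change. No number of the calculation lay before it. The step as drawn is `C/[N+:2]([CH2-:1])=[CH:4]/[C:5](C)=[O:8].CC(=O)O[CH:9]=[CH2:6]>>CC(=O)O[C@@H:9]1[CH2:1][N:2](C)[C@H:4]([C:5](C)=[O:8])[CH2:6]1`.

As drawn, from left to right, this step is a 1,3-dipolar cycloaddition of an azomethine ylide to an alkene.

Partner A is `[CH2-:1]/[N+:2](C)=[CH:4]\[C:5](C)=[O:8]`, which bears C1, N2, C4, C5 and O8, and partner B is `[CH2:6]=[CH:9]OC(C)=O`, which bears C6 and C9. In partner A, C1 is a methylene end on N2, and C4 on the other side of N2 carries the acetyl group. In partner B, C9 bears the acetoxy group and C6 is the terminal carbon. The bonds that form are C4-C6 and C1-C9. The product holds a five-membered ring with one nitrogen in it.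

Which new bond should be the shorter at the saddle point? The forecaster reasoned that the acetyl group would spread negative charge from C4 onto its oxygen. It reasoned that C1 would keep more carbanion character and be the more nucleophilic end. It expected the acetoxy oxygen to push electron density onto C6 and to leave C9 the more electrophilic site. The forecaster concluded that C1-C9 should be the shorter bond and that C4-C6 should stay the longer one.

How high should the barrier be? The forecaster judged partner B a weak dipolarophile. It reasoned that two molecules combining into one tight transition state would add an entropic penalty to the free energy.

Where on the path should the saddle point lie? The forecaster expected a strongly exergonic step, since single bonds would replace pi bonds. It reasoned that the transition state should then come early with both forming bonds still long.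

What does the path look like in the calculation? Along the path the bonds change in one stage, and its saddle point has a single imaginary frequency of 392i cm-1.

How high is that saddle point? Unless something else is named, barriers are counted from the separated molecules and given in free energy (harmonic, 1 atm), in the gas phase, at PBE0-D3(BJ)/def2-TZVP//B3LYP-D3(BJ)/def2-SVP. On the geometries optimised at B3LYP-D3(BJ)/def2-SVP, the saddle point's and those of the minima on both sides, the barrier in free energy (harmonic, 1 atm) above the separated molecules in the gas phase comes to 15.8 kcal/mol at B3LYP-D3(BJ)/def2-SVP, 15.2 kcal/mol at B3LYP-D3(BJ)/6-31G(d), 19.7 kcal/mol at M06-2X/def2-TZVP, 17.9 kcal/mol at ωB97X-D/def2-SVP and 17.4 kcal/mol at PBE0-D3(BJ)/def2-TZVP. The blind forecast of 24.0 kcal/mol for the barrier in free energy (harmonic, 1 atm) above the separated molecules at PBE0-D3(BJ)/def2-TZVP//B3LYP-D3(BJ)/def2-SVP in the gas phase lies 6.6 kcal/mol over the calculated value.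

What are the dimensions of the ring under construction? The optimised structure has C4-C6 measuring 2.43 Å at the transition state. The forecast of 2.45 Å for C4-C6 is 0.02 Å longer than the calculated value and counts as a hit. Across the ring, the same structure shows C1-C9 measuring 2.23 Å. The forecast of 2.15 Å for C1-C9 is 0.08 Å shorter than the calculated value and counts as a hit.

What does it cost to bring the partners into this shape? The electronic distortion energy of partner A at B3LYP-D3(BJ)/def2-SVP in the gas phase, 11.8 kcal/mol, is larger than that of partner B, 8.5 kcal/mol. Against that stands an electronic interaction energy of -18.7 kcal/mol between the two distorted partners at the transition state at B3LYP-D3(BJ)/def2-SVP in the gas phase.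

Which way does charge move between the partners? By bond order is meant the Wiberg bond order in the IAO basis, by charge the IAO charge, at B3LYP-D3(BJ)/def2-SVP. Partner A has given up 0.09 e of charge at the transition state, and partner B has taken up 0.09 e of charge at the transition state. The frontier orbitals stand beside this: the gap from the HOMO of partner B to the LUMO of partner A at B3LYP-D3(BJ)/def2-SVP, 5.7 eV, is larger than the gap from the HOMO of partner A to the LUMO of partner B at B3LYP-D3(BJ)/def2-SVP, 4.7 eV.

How far have the forming bonds come at the saddle point? The computed structure carries a bond order of 0.27 for C4-C6 at the transition state and a bond order of 0.36 for C1-C9. C4-C6 has made 28% of its change in bond order, and C1-C9 has made 36% of its change in bond order. The two forming bonds have made 32% of their change in bond order on average. The blind forecast that the transition state would be early holds: this is an early transition state.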